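What can be read off with certainty, before any energy is in hand? The reaction as drawn is `COc1ccc(C[C:5]#[CH:2])cc1.C[S:3][OH:9]>>COc1ccc(C/[CH:5]=[CH:2]/[S@:3](C)=[O:9])cc1`. On the left, C2 is the end of the alkyne and keeps its own hydrogen. C5, next to it, carries a methylene group, and this leads to a benzene ring with a methoxy group in the para position. In the partner, S3 carries a methyl group and O9, and O9 carries H9. On the right, S3 sits on C2, the former H9 sits on C5, C2-C5 has dropped from a triple to a double bond, and O9 is doubly bonded to S3. The drawing therefore demands three changes: C2-S3 forms, C5-H9 forms and O9-H9 breaks.

The step drawn here, read from left to right, is a syn addition of a sulfenic acid to an alkyne over five centres, giving the vinyl sulfoxide.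

What does any barrier for this step rest on? The saddle point and the minima on both sides were optimised at B3LYP-D3(BJ)/def2-SVP, and every other level here is a single point on those geometries. How high is the saddle point, and how far does its number differ from level to level? One convention comes first: unless the sentence names something else, read every energy as electronic energy at B3LYP-D3(BJ)/def2-SVP in the gas phase and every barrier as measured from the separated molecules.

The first thing to ask is what a change of basis set alone does to this barrier: with B3LYP-D3(BJ)/def2-SVP as the reference, B3LYP-D3(BJ)/def2-TZVP//B3LYP-D3(BJ)/def2-SVP gives a barrier, counted from the separated molecules, that is 2.6 kcal/mol higher, in electronic energy in the gas phase. What about the other functional, taken one basis set after another? For the first of its three basis sets, with B3LYP-D3(BJ)/def2-SVP as the reference, M06-2X/6-31G(d)//B3LYP-D3(BJ)/def2-SVP gives a barrier, counted from the separated molecules, that is 6.1 kcal/mol higher, in electronic energy in the gas phase. The second brings a shift of its own: with B3LYP-D3(BJ)/def2-SVP as the reference, M06-2X/6-311+G(d,p)//B3LYP-D3(BJ)/def2-SVP gives a barrier, counted from the separated molecules, that is 9.5 kcal/mol higher, in electronic energy in the gas phase. For the third, with B3LYP-D3(BJ)/def2-SVP as the reference, M06-2X/def2-TZVP//B3LYP-D3(BJ)/def2-SVP gives a barrier, counted from the separated molecules, that is 7.5 kcal/mol higher, in electronic energy in the gas phase.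

A shift leaves open where the barrier itself stands. What height belongs to each level? The reference point in the calculation is a barrier of 9.4 kcal/mol at B3LYP-D3(BJ)/def2-SVP in the gas phase, in electronic energy, above the separated molecules. In the same order, the first single point brings a barrier of 12.0 kcal/mol at B3LYP-D3(BJ)/def2-TZVP//B3LYP-D3(BJ)/def2-SVP in the gas phase, in electronic energy, above the separated molecules. Next stands a barrier of 15.5 kcal/mol at M06-2X/6-31G(d)//B3LYP-D3(BJ)/def2-SVP in the gas phase, in electronic energy, above the separated molecules. Then comes a barrier of 18.9 kcal/mol at M06-2X/6-311+G(d,p)//B3LYP-D3(BJ)/def2-SVP in the gas phase, in electronic energy, above the separated molecules. The last of the set is a barrier of 16.9 kcal/mol at M06-2X/def2-TZVP//B3LYP-D3(BJ)/def2-SVP in the gas phase, in electronic energy, above the separated molecules.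

One question is still open: what energy separates the two sides of the step? The reference point here is a reaction energy of -27.1 kcal/mol at B3LYP-D3(BJ)/def2-SVP in the gas phase, in electronic energy, between the separate, relaxed molecules of the two sides. The first single point brings a reaction energy of -33.9 kcal/mol at B3LYP-D3(BJ)/def2-TZVP//B3LYP-D3(BJ)/def2-SVP in the gas phase, in electronic energy, between the separate, relaxed molecules of the two sides. Next stands a reaction energy of -27.0 kcal/mol at M06-2X/6-31G(d)//B3LYP-D3(BJ)/def2-SVP in the gas phase, in electronic energy, between the separate, relaxed molecules of the two sides. Then comes a reaction energy of -21.5 kcal/mol at M06-2X/6-311+G(d,p)//B3LYP-D3(BJ)/def2-SVP in the gas phase, in electronic energy, between the separate, relaxed molecules of the two sides. The last of the set is a reaction energy of -29.2 kcal/mol at M06-2X/def2-TZVP//B3LYP-D3(BJ)/def2-SVP in the gas phase, in electronic energy, between the separate, relaxed molecules of the two sides.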